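The carbamoyl member: `COC(=O)[N-:7][N+:9](C)=[CH2:4].NC(=O)[CH:6]=[CH2:5]>>COC(=O)[N:7]1[N:9](C)[CH2:4][CH2:5][C@@H:6]1C(N)=O`. The methyl member: `COC(=O)[N-:7][N+:9](C)=[CH2:4].C[CH:6]=[CH2:5]>>COC(=O)[N:7]1[N:9](C)[CH2:4][CH2:5][C@H:6]1C`. The two reactions shown share their class: either one, taken from left to right as drawn, is a 1,3-dipolar cycloaddition of an azomethine imine to an alkene.

One group separates the two structures: the carbamoyl member has a carbamoyl group on C6 where the methyl member has a methyl group. Each left-hand side holds two separate molecules. One is an azomethine imine, its chain running from C4 through N9 to N7: C4 is doubly bonded to N9, N9 carries a methyl group and a formal positive charge, and N7 carries a methoxycarbonyl group and a formal negative charge. The other is an alkene whose double bond joins the methylene end C5 to C6. Each right-hand side holds a single uncharged molecule with a five-membered ring of N7, N9, C4, C5 and C6. Two bonds form in each reaction, C4-C5 and N7-C6. C4-N9 drops to a single bond, and C5-C6 drops to a single bond. The changed group stands directly on C6 on both sides: on the left on a carbon of the alkene double bond, on the right on the ring carbon bonded to N7 and C5. C6 is itself one of the atoms whose bonds change.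

Lower means further towards the negative; at 1.0 kcal/mol or less apart, two reaction energies are too close to call; both reaction energies are defined alike: the difference between the separate, relaxed molecules of the two sides, with the left-hand side subtracted; only the level changes; the reaction energies stay electronic and in the gas phase; at neither level is a structure relaxed again: reactants and products stand as optimised at B3LYP-D3(BJ)/def2-SVP. The reaction energies at B3LYP-D3(BJ)/def2-SVP are -57.0 kcal/mol (the carbamoyl member) and -50.9 kcal/mol (the methyl member); the difference comes to 6.1 kcal/mol, and the lower value belongs to the carbamoyl member. At ωB97M-V/def2-TZVP the reaction energy of the carbamoyl member is -57.5 kcal/mol and that of the methyl member -52.6 kcal/mol; the difference comes to 4.9 kcal/mol, and the lower value belongs to the carbamoyl member. On paper, the methyl member's reaction forwards and the carbamoyl member's backwards add up to an exchange, whose energy is the methyl member's reaction energy less the carbamoyl member's. From B3LYP-D3(BJ)/def2-SVP to ωB97M-V/def2-TZVP, -0.5 kcal/mol is the shift of the carbamoyl member's reaction energy and -1.7 kcal/mol that of the methyl member's: the difference goes from +6.1 kcal/mol to +4.9 kcal/mol, a change of 1.2 kcal/mol. From 303 reactions of this class 288 pairs were formed and counted: the median shift of a reaction energy is 2.0 kcal/mol in size, the median change of a difference 0.5 kcal/mol; eight in ten differences change by 1.0 kcal/mol or less; for the 200 pairs that can be ranked at B3LYP-D3(BJ)/def2-SVP, the ranking at ωB97M-V/def2-TZVP is the same in 180, reversed in none and too close to call in 20; this pair is one of the pairs counted for the class. For a pair of the class that was not counted, the difference at B3LYP-D3(BJ)/def2-SVP serves as the estimate at ωB97M-V/def2-TZVP, to within 1.0 kcal/mol eight times out of ten; of the 200 ranked pairs the ranking survives in 180; for a single reaction energy the median shift is 2.0 kcal/mol: at least twice a difference's 0.5 kcal/mol; whether either level is right in itself, these counts do not say. Held against that rule, this pair's difference changes by 1.2 kcal/mol, outside the rule's 1.0 kcal/mol; the carbamoyl member stays the lower member, at B3LYP-D3(BJ)/def2-SVP and at ωB97M-V/def2-TZVP.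

How often such an estimate holds was counted on some computed cases of the class; for further cases it may hold less often.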